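I start with what is drawn. The azide is `N#CC[N:6]=[N+:3]=[N-:4]`. N6 carries a cyanomethyl group, with one methylene between it and the cyano group. N3 stands in the middle of the azide chain with a formal plus charge. N4 is the bare terminal nitrogen with a formal minus charge. Now the alkyne, `COC(C[C:2]#[CH:7])OC`. C7 is the terminal carbon and bears hydrogen. C2 bears a methylene, and that methylene leads to a carbon with two methoxy groups.

So each partner has one substituted reacting end and one bare reacting end. The two ends of the azide have to add across the triple bond. A five-membered ring closes. I see two ways to do it.

I write down one way: `N#CC[N:6]=[N+:3]=[N-:4].COC(C[C:2]#[CH:7])OC>>COC(C[c:2]1[n:6](CC#N)[n:3][n:4][cH:7]1)OC`. N6-C2 forms, and N4-C7 forms. The ring of `COC(C[c:2]1[cH:7][n:4][n:3][n:6]1CC#N)OC` then holds the two substituents on neighbouring atoms, N6 and C2. This is the substituted carbon at substituted nitrogen path. The other way is `N#CC[N:6]=[N+:3]=[N-:4].COC(C[C:2]#[CH:7])OC>>COC(C[c:2]1[n:4][n:3][n:6](CC#N)[cH:7]1)OC`. N6-C7 forms, and N4-C2 forms. In `COC(C[c:2]1[cH:7][n:6](CC#N)[n:3][n:4]1)OC` the atom C7 stands between N6 and C2. This is the substituted carbon at terminal nitrogen path.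

Which of the two should have the lower barrier? The forecaster reasoned that two substituents on neighbouring ring atoms would be forced into the same region of space and repel each other. It thought that the groups on the other path would stand across the ring from each other and cost almost nothing. The forecaster mistook N4 for the more nucleophilic end of the azide, which is in fact the substituted nitrogen, N6. On that mistaken premise, it reasoned that the cyano group would pull density from N6 and sharpen the supposed difference. It judged that C2 would be the more electrophilic carbon of the alkyne. From these premises, the forecaster reasoned that N4 and C2 would make the better pair. The forecaster expected that the path forming N4-C2 would have the lower barrier.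

The setting, unless another is named: electronic energy, ωB97M-V/def2-TZVP//B3LYP-D3(BJ)/def2-SVP, the gas phase, with a barrier measured from the separated molecules. On the two barriers, the blind forecast that the substituted carbon at terminal nitrogen path would have the lower barrier does not hold: the barrier in electronic energy above the separated molecules at ωB97M-V/def2-TZVP//B3LYP-D3(BJ)/def2-SVP in the gas phase on the substituted carbon at terminal nitrogen path, 18.6 kcal/mol, and that on the substituted carbon at substituted nitrogen path, 17.8 kcal/mol, are about the same.

I go to the transition states now. Bond orders are Wiberg bond orders in the IAO basis, at B3LYP-D3(BJ)/def2-SVP. I take the substituted carbon at substituted nitrogen path and look at its two new bonds. N6-C2 stands at 20% of its change in bond order at the transition state of the substituted carbon at substituted nitrogen path, and N4-C7 stands at 23% of its change in bond order. N4-C7 and N6-C2 are about equally far along at the transition state of the substituted carbon at substituted nitrogen path.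

I note that and turn to the substituted carbon at terminal nitrogen path. N6-C7 stands at 21% of its change in bond order at the transition state of the substituted carbon at terminal nitrogen path, and N4-C2 stands at 22% of its change in bond order. N4-C2 and N6-C7 are about equally far along at the transition state of the substituted carbon at terminal nitrogen path.

Now the gap between the two barriers. The barrier in electronic energy above the separated molecules at ωB97M-V/def2-TZVP//B3LYP-D3(BJ)/def2-SVP in the gas phase of the substituted carbon at substituted nitrogen path and that of the substituted carbon at terminal nitrogen path lie 0.8 kcal/mol apart, which counts as about the same. The substituted carbon at substituted nitrogen path and the substituted carbon at terminal nitrogen path lie too close to name a winner.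

What sets the two transition states apart? I ask one question at a time. How far along are they? The transition state is early in both paths, and the mean share of their change in bond order that the two forming bonds have made at the transition state of the substituted carbon at terminal nitrogen path, 21%, and that at the transition state of the substituted carbon at substituted nitrogen path, 21%, are about the same. How even are the two new bonds in each? The synchronicity at the transition state of the substituted carbon at substituted nitrogen path, 0.92, is smaller than that at the transition state of the substituted carbon at terminal nitrogen path, 0.99. What about the products? The reaction energy in electronic energy between the separate, relaxed molecules of the two sides at ωB97M-V/def2-TZVP//B3LYP-D3(BJ)/def2-SVP in the gas phase on the substituted carbon at terminal nitrogen path, -75.2 kcal/mol, and that on the substituted carbon at substituted nitrogen path, -75.9 kcal/mol, are about the same. One comparison of barriers is left. The barrier in electronic energy above the separated molecules at B3LYP-D3(BJ)/def2-SVP in the gas phase on the substituted carbon at terminal nitrogen path, 12.9 kcal/mol, is higher than that on the substituted carbon at substituted nitrogen path, 11.8 kcal/mol.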